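Bonds to account for in `CC(=O)OC[CH:7]=[O+:3][BH3-:8]>>CC(=O)OC[CH2:7][O:3][BH2:8]`: H8-C7 has to be made, B8-H8 has to be broken. The step drawn here, read from left to right, is a hydride shift from boron to carbon in the Lewis adduct of a borane and a carbonyl compound.

Reactant first. C7 is an aldehyde carbon: it carries one hydrogen of its own, a double bond to O3 and a methylene group. That methylene carbon is bonded to the single-bonded oxygen of an acetate ester, so the ester group hangs on C7 through one carbon. The ester has a carbon-oxygen double bond of its own, and that one is not among the bonds that change. O3 is drawn with a positive formal charge and has two neighbours, C7 and B8. B8 is drawn with a negative formal charge and has four neighbours: O3, H8 and two further hydrogens. The two formal charges cancel, and the molecule as a whole is neutral. The three hydrogens on B8 look alike in the drawing, and the label H8 just picks out the one that moves.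

Now the changes. B8-H8 breaks and H8-C7 forms in the same step, and the two atoms at the ends of this shift, B8 and C7, are both bonded to O3. C7-O3 drops to a single bond. B8-O3 is drawn as a single bond in both structures. The chain C7-O3-B8 stays connected throughout, and no bond to the rest of the molecule is touched.

New in `[BH2:8][O:3][CH2:7]COC(C)=O` is the H8-C7 bond: C7 is now a methylene carbon with two hydrogens, O3 is a neutral oxygen with single bonds to C7 and B8, and B8 has three neighbours, O3 and two hydrogens, with no formal charge left anywhere.

In this class one molecule passes through the saddle point; level, geometries and harmonic frequencies: B3LYP-D3(BJ)/def2-SVP, gas phase; both barriers count from the reactant at its lowest located minimum. Added here is the change in zero-point energy, the energy that a molecule's vibrations keep even at absolute zero. The barrier goes from 15.3 kcal/mol in electronic energy to 14.4 kcal/mol with zero-point energy: by -0.9 kcal/mol. Over 177 counted reactions of the class: a median of -0.9 kcal/mol, -1.2 kcal/mol to -0.7 kcal/mol for four in five. A margin of 0.3 kcal/mol around the electronic barrier less 0.9 kcal/mol took in at least four in five of these reactions: keep it for a further reaction. 15.3 kcal/mol less 0.9 kcal/mol leaves 14.4 kcal/mol; computed: 14.4 kcal/mol; the gap, 0.0 kcal/mol, lies inside the margin.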